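Here is the step as drawn: `C(N(C(CSc1[nH]nc(n1)CNc1cc(ccc1)C)=O)c1c(Cl)ccc([c:3]1)[N+]([O-])=O)[CH:5]=[CH2:6]>>O=C(N1c2c(Cl)ccc([c:3]2[C@H:5]([CH2:6])C1)[N+]([O-])=O)CSc1[nH]nc(n1)CNc1cccc(C)c1`. C5-C3 forms, and no bond breaks as drawn. C6-C5 becomes a single bond. The step is a closure of a five-membered ring by an aryl radical onto an allyl group.

Now the atoms. C3 is the ring carbon with the unpaired electron. One neighbour of C3 bears the nitro group. The other neighbour bears the amide nitrogen. That nitrogen carries the allyl group, whose methylene joins C5. The chlorine sits on the ring carbon next to the one with the nitrogen. Which carbon of the double bond takes C3? The drawn product says C5, the inner carbon. The terminal C6 stays outside the new ring and carries the unpaired electron in the product.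

I fix the double bond as my reference. The calculation returns C6-C5 at 1.32 Å at the reactant end of the path.

How far apart are C5 and C3 in the transition structure? How much has C6-C5 stretched there? The computed structure has C5-C3 at 2.30 Å at the transition state and C6-C5 at 1.35 Å in the transition structure.

I compare that with the product. Its two bonds stand at C5-C3 at 1.53 Å at the product end and C6-C5 at 1.48 Å at the product end of the path.

I turn to the energies now. One note on them: barriers count from the minimum at the start of the path, in gas-phase electronic energy. The origin of energies and coordinates is OrbMol v2 (a neural network potential).

How high is the climb? I write down a barrier of 3.2 kcal/mol. A single initial conformer underlies the barrier.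

Where does the step finish? Next comes a reaction energy of -30.5 kcal/mol between the minima at either end. The potential was built to copy ωB97M-V with def2-TZVPD.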